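The question is how high the barrier of this step is and on which choices that number depends. The drawn step is `O=[N+]([O-])c1ccc([N:7]=[N+:9]=[N-:6])cc1.CO[CH:5]=[CH2:4]>>CO[C@H:5]1[N:7](c2ccc([N+](=O)[O-])cc2)[N:9]=[N:6][CH2:4]1`, and the groups on its reacting atoms can be read off directly. N7 carries the nitrophenyl ring, N6 is the terminal nitrogen of the azide, and N9 stands between them. In the alkene, C5 carries the methoxy group and C4 is a methylene end. N7-C5 and N6-C4 form, and the product has a ring of five atoms: C5, N7, N9, N6 and C4. C5-C4 drops to a single bond, and so does N7-N9. As drawn, from left to right, this step is a 1,3-dipolar cycloaddition of an azide to an alkene.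

How high is the climb to the saddle point, in which kind of energy is it stated, and from which zero is it counted? Unless something else is named, an energy here is an electronic energy at ωB97M-V/def2-TZVP on geometries from B3LYP-D3(BJ)/def2-SVP in the gas phase and a barrier is counted from the separated molecules. On this footing the calculation arrives at a barrier of 18.1 kcal/mol at ωB97M-V/def2-TZVP//B3LYP-D3(BJ)/def2-SVP in the gas phase, in electronic energy, above the separated molecules.

Zero-point energy is the vibrational energy that a molecule retains even in its lowest vibrational state. With this term included, the step has a barrier of 19.0 kcal/mol at ωB97M-V/def2-TZVP//B3LYP-D3(BJ)/def2-SVP in the gas phase, in electronic energy with zero-point energy, above the separated molecules. Enthalpy comes next, with a barrier of 18.6 kcal/mol at ωB97M-V/def2-TZVP//B3LYP-D3(BJ)/def2-SVP in the gas phase, in enthalpy, above the separated molecules. The free energy of the same saddle point amounts to a barrier of 30.8 kcal/mol at ωB97M-V/def2-TZVP//B3LYP-D3(BJ)/def2-SVP in the gas phase, in free energy (harmonic, 1 atm), above the separated molecules. As a shift, the barrier, counted from the separated molecules, rises by 12.7 kcal/mol when free energy (harmonic, 1 atm) takes the place of electronic energy at B3LYP-D3(BJ)/def2-SVP in the gas phase. With the low modes treated after Grimme, the figure is a barrier of 32.0 kcal/mol at ωB97M-V/def2-TZVP//B3LYP-D3(BJ)/def2-SVP in the gas phase, in free energy (low modes after Grimme, 1 atm), above the separated molecules. The standard state is the remaining choice. For the harmonic treatment it leads to a barrier of 28.9 kcal/mol at ωB97M-V/def2-TZVP//B3LYP-D3(BJ)/def2-SVP in the gas phase, in free energy (harmonic, 1 M), above the separated molecules. For the Grimme treatment it leads to a barrier of 30.1 kcal/mol at ωB97M-V/def2-TZVP//B3LYP-D3(BJ)/def2-SVP in the gas phase, in free energy (low modes after Grimme, 1 M), above the separated molecules.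

From where is the barrier counted? So far the zero has been the separated molecules. The other zero is the complex of the two partners, the minimum at the reactant end of the path. Counted from there, the step has a barrier of 21.7 kcal/mol at ωB97M-V/def2-TZVP//B3LYP-D3(BJ)/def2-SVP in the gas phase, in electronic energy, above the complex of the two partners. The free-energy counterpart is a barrier of 24.7 kcal/mol at ωB97M-V/def2-TZVP//B3LYP-D3(BJ)/def2-SVP in the gas phase, in free energy (harmonic, 1 atm), above the complex of the two partners. The gap between the two zeros has a figure of its own. Counted from the complex of the two partners the barrier in electronic energy at B3LYP-D3(BJ)/def2-SVP in the gas phase is 5.5 kcal/mol higher than counted from the separated molecules. The depth of the complex is no sharp number here: in a double-zeta basis close partners borrow each other's basis functions, and that lowers both the complex and the transition state by a few kcal/mol against the separated molecules.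

Where does the step lead? The path shows a -24.0 kcal/mol reaction energy at B3LYP-D3(BJ)/def2-SVP in the gas phase, in electronic energy, between the minima at the two ends of the path. It also shows a -29.1 kcal/mol reaction energy at ωB97M-V/def2-TZVP//B3LYP-D3(BJ)/def2-SVP in the gas phase, in electronic energy, between the minima at the two ends of the path.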